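`CC(C)C[CH2:6][CH2:5][N+:9](C)(C)[O-:7]`

H6-O7 has to form, H6-C6 and C5-N9 have to break, and C6-C5 rises to a double bond. All of this stands in the reaction as drawn: `CC(C)C[CH2:6][CH2:5][N+:9](C)(C)[O-:7]>>CC(C)C[CH:6]=[CH2:5].C[N:9](C)[OH:7]`. As drawn, from left to right, this step is a Cope elimination.

The starting material, `CC(C)C[CH2:6][CH2:5][N+:9](C)(C)[O-:7]`, is an amine oxide, a single molecule with no net charge that carries a formal positive charge on N9 and a formal negative charge on O7. These two atoms are bonded to each other. N9 has four bonds: one to O7, one to C5 and one to each of two methyl groups. C5 is a methylene carbon, holding two hydrogens, N9 and C6. C6 is the next methylene along the chain and holds H6, one other hydrogen, C5 and an isobutyl group. That group carries no labels, and none of its bonds change. Neither do the bonds to the two methyl groups on N9. Tracing the bonds from O7 leads through N9, C5 and C6 to H6, so the oxygen and the hydrogen it picks up belong to the same molecule, and the left side of the arrow shows no second reagent.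

One molecule becomes two. The alkene `[CH2:5]=[CH:6]CC(C)C` has its new double bond at the end of the chain: C5 now bears two hydrogens and C6 bears one hydrogen and the isobutyl group. In the hydroxylamine `C[N:9](C)[OH:7]`, N9 bears the two methyl groups and O7, O7 now bears the former H6, and both formal charges are gone.

Counted from the reactant at its lowest located minimum: electronic energies, gas phase, geometries from B3LYP-D3(BJ)/def2-SVP throughout. This step's barrier is 19.5 kcal/mol at B3LYP/def2-SVP and 18.9 kcal/mol at B3LYP-D3(BJ)/def2-SVP: it moves by -0.6 kcal/mol. That move has a median of +0.6 kcal/mol in its class (58 steps computed alike) and runs from -0.2 kcal/mol to +1.3 kcal/mol in eight of ten: this step lies under the lower end of that span. Add the class's median to a barrier at B3LYP/def2-SVP: in eight of ten or more of these steps the sum lay within 0.8 kcal/mol of the barrier at B3LYP-D3(BJ)/def2-SVP; on a next step of the class allow for as much. Tried on this step: 20.1 kcal/mol expected, 18.9 kcal/mol found at B3LYP-D3(BJ)/def2-SVP: off by 1.2 kcal/mol, outside the allowance. With the geometries unchanged, a better level, ωB97M-V/def2-TZVP, gives this step a barrier of 28.8 kcal/mol.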